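In `C[C:8]#[N+:9][N-:4][C:1](C1OCCO1)=[CH2:7]>>C[C:8]1=[N:9][N:4]=[C:1](C2OCCO2)[CH2:7]1` the bond to make is C8-C7, and the bonds to rework are C8-N9, C1-C7 and N4-C1. As drawn, from left to right, this step is a 1,5-electrocyclisation of an N-vinyl nitrile imine. What do you have on the left? An open chain of five atoms, C8, N9, N4, C1 and C7, with two formal charges in it. C8 bears a methyl group and is joined by a triple bond to N9. N9 carries the formal positive charge. N4, its neighbour, carries the formal negative charge and is joined by a single bond to C1. C1 is joined by a double bond to C7, a methylene end with two hydrogens. What else sits on C1? A saturated dioxolane ring of five atoms, two of them oxygen, attached through the carbon between the two oxygens; that carbon bears one hydrogen. None of the bonds in this ring changes in the step, and neither does the bond from C8 to its methyl group. Now read the changes across the arrow. C8-C7 forms, and it joins the two ends of the chain. C8-N9 drops to a double bond. C1-C7 drops to a single bond. N4-C1 rises to a double bond. What do you get on the right? A neutral ring of five atoms, closed by the new bond, with no formal charge left anywhere. C8 now bears the methyl group as its one substituent outside the ring, C7 is a ring methylene with its two hydrogens, and C1 bears the dioxolane ring. Both barriers are electronic energies in the gas phase, counted from the reactant at its lowest located minimum, on geometries from B3LYP-D3(BJ)/def2-SVP. From M06-2X/def2-TZVP to ωB97M-V/def2-TZVP this step's barrier goes from 19.3 kcal/mol to 15.3 kcal/mol: by -4.0 kcal/mol. Its class, 100 steps computed alike, has a median of -4.1 kcal/mol for that change, with eight of ten from -5.1 kcal/mol to -3.7 kcal/mol: this step lies inside that span. A next step of this class computed alike: its barrier at M06-2X/def2-TZVP plus the class's median, give or take 1.0 kcal/mol, is what to expect at ωB97M-V/def2-TZVP: it held in eight of ten or more of these steps. This step's own sum, 15.2 kcal/mol, misses its barrier at ωB97M-V/def2-TZVP by 0.1 kcal/mol: within the allowance; without the median added the miss is 4.0 kcal/mol; this step is one of the 100 steps counted.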